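`c1ccc([N-:2][N+:5]#[CH:7])cc1.CC[C:1](C)=[CH2:6]`

Look at the ring of five atoms in which the bonds change: C7, N5, N2, C6 and C1. You can trace it in the reaction as drawn: `c1ccc([N-:2][N+:5]#[CH:7])cc1.CC[C:1](C)=[CH2:6]>>CC[C@:1]1(C)[CH:7]=[N:5][N:2](c2ccccc2)[CH2:6]1`. The step drawn here, read from left to right, is a 1,3-dipolar cycloaddition of a nitrile imine to an alkene.

Now read the left side with me. N2 carries the phenyl group and a formal negative charge. N5 carries a formal positive charge; a single bond joins it to N2 and a triple bond joins it to C7. C7 carries one hydrogen and stands at the end of that chain. In the other partner, C1 carries a methyl group and an ethyl group, and a double bond joins it to the methylene end, C6.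

Put the two partners side by side. C7 has to reach C1 and N2 has to reach C6, so a ring closes. Those are the two bonds that form, C7-C1 and N2-C6. On the right you find that ring: C1 keeps its methyl and ethyl groups and is bonded to both C7 and C6, C7 keeps its hydrogen and is doubly bonded to N5, and N2 keeps its phenyl group and is bonded to N5 and C6. C1-C6 drops to a single bond. C7-N5 is drawn triple on the left and double on the right. The formal charges on N2 and N5 are gone from the right side.

A word on the numbers: what follows is electronic energy at B3LYP-D3(BJ)/def2-SVP in the gas phase, with each barrier counted from the complex of the two partners, wherever nothing else is named. The bond orders are of Wiberg's kind, in the IAO basis.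

Your eye stays on C7-C1 and N2-C6 along the path. Take a point on the climb: how far apart are C7 and C1, and N2 and C6, there? At 26% of the stretch of the path in which the bonds change, the electronic energy at B3LYP-D3(BJ)/def2-SVP in the gas phase is 11.6 kcal/mol above the complex of the two partners, with C7-C1 at 2.35 Å (bond order 0.21), N2-C6 at 2.48 Å (0.17).

Where does the transition state lie? 29% of the stretch of the path in which the bonds change lies before the transition state. At the transition state the two forming bonds stand, on average, at 23% of their change in bond order; under 40% counts as early and over 60% as late, so it is early; the per cent of the stretch measures something else, the place on the way.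

How high is the barrier? The calculation puts in front of you a barrier that comes to 11.7 kcal/mol in electronic energy above the complex of the two partners at B3LYP-D3(BJ)/def2-SVP in the gas phase. Beside it stands a barrier that comes to 14.2 kcal/mol in electronic energy above the complex of the two partners at ωB97M-V/def2-TZVP//B3LYP-D3(BJ)/def2-SVP in the gas phase. Along the path the bonds change in one stage.

And at the other side of the stretch, where do C7-C1 and N2-C6 stand? At 98% of the stretch of the path in which the bonds change, the electronic energy at B3LYP-D3(BJ)/def2-SVP in the gas phase is 36.4 kcal/mol below the complex of the two partners, with C7-C1 at 1.54 Å (bond order 0.96), N2-C6 at 1.69 Å (0.88). The point at 98% of that stretch is not the path's end: its energy stands 20.1 kcal/mol above the minimum at the product end of the path. The step has a -56.5 kcal/mol reaction energy in electronic energy between the minima at the two ends of the path at B3LYP-D3(BJ)/def2-SVP in the gas phase.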